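How far along its path does the saddle point of this step lie, and does the step go with the others of its class?

Start at the reactant end of the path, before any bond has started to change, where there are two separate molecules: `CO[c:6]1[cH:7][cH:4][cH:1]c(=O)[o:5]1.CS[C:9]#[CH:2]>>CO[C@:6]12[CH:7]=[CH:4][C@H:1](C(=O)[O:5]1)[C:9](SC)=[CH:2]2`. The step drawn here, read from left to right, is a Diels-Alder reaction of a 2-pyrone with an alkyne.

Take the pyrone on the left. Its ring has six atoms: C6, C7, C4, C1, a carbonyl carbon and O5, and O5 closes the ring back to C6. C6 carries a methoxy group and is also bonded to the ring oxygen O5, so this carbon holds two oxygens. C7 and C4 carry one hydrogen each. C1 also carries one hydrogen, and its other ring neighbour is the carbonyl carbon. The reacting stretch of this molecule is the chain of four carbons C6, C7, C4 and C1, and its two ends are C6 and C1.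

Now the alkyne. C9 and C2 are joined by a triple bond. C9 bears a methylthio group, and C2 bears a hydrogen.

Next, read the product against these two molecules. C1-C9 forms, and C6-C2 forms. So the carbon with the methylthio group is joined to the ring carbon beside the carbonyl group, and the carbon with the hydrogen is joined to the carbon with the methoxy group. Two bonds form, and the drawing shows none breaking. Write the pyrone ring with its double bonds at C7-C6 and C1-C4. Then C7-C6 drops to a single bond, C1-C4 drops to a single bond, and C4-C7 rises to a double bond. C9-C2 drops to a double bond.

In the product, C6 and C1 are linked by three bridges of two atoms each: C7 and C4, then O5 and the carbonyl carbon, then C2 and C9. C6 still carries its methoxy group and C1 its hydrogen. The methylthio group stands on C9, which is bonded to C1, and the hydrogen of the alkyne stands on C2, which is bonded to C6.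

A bond's progress is the share made of its change in Wiberg bond order from end to end of the path; the energies, electronic, in the gas phase, at B3LYP-D3(BJ)/def2-SVP, count from the complex of the two partners. The step has a barrier of 27.1 kcal/mol and a reaction energy of -25.6 kcal/mol. The saddle point has C1-C9 at 2.32 Å (bond order 0.29) and C6-C2 at 2.10 Å (bond order 0.37). 34%: so far, on the mean, the two forming bonds have come at the saddle point; over 157 steps of the class, computed alike, the median is 33%, and the middle eight tenths run from 31% to 35%: this step lies at the upper edge of that span, within a point of its end. Cut in two at their median reaction energy, -31.9 kcal/mol, these steps part so: the more downhill half has its saddle points at a median of 32%, the other half at 34%: in this class the bonds have come less far at the saddle points of the more downhill steps; this step is of the less downhill half. Its class beside two others computed alike, in the order of their median reaction energies; each gives that median and the median of how far the bonds have come at the saddle points: a reduction of a carbonyl group by a borane (hydride from boron to carbon), 143 steps: -41.0 kcal/mol, 31%; this step's class, 157 steps: -31.9 kcal/mol, 33%; a four-electron ring opening of a 1-azetine, 330 steps: -6.0 kcal/mol, 47%. Within 2 points of the median of this step's class: there lie eight of ten or more of its steps, and so much a next step of the class has to allow for; less far the more downhill that next step is.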